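Let us start with what stands on the board. The reactant is `C[C@@H:5]([CH:8]=O)[NH:2][NH:1]N`. C5 is a saturated carbon that carries a methyl group, the formyl carbon C8 and the nitrogen N2. N2 is an NH that is bonded on to N1, and N1 is an NH that carries a terminal amino group. The products are the imine `[H]/[N:2]=[CH:5]/C` and the formylated hydrazine `N[NH:1][CH:8]=O`. Reading one side against the other, N1-C8 forms, C5-C8 breaks and N2-N1 breaks, while C5-N2 rises to a double bond. The formyl group changes partners, and the chain comes apart at two places. The reacting atoms C5, N2, N1 and C8 make a ring of four atoms at the transition state.

What would one expect from the drawing alone? The forecaster reasoned that a four-membered array should give a high-lying transition state. It reasoned that C8 is a carbonyl carbon, so the lone pair on N1 could begin to add to it as a nitrogen nucleophile would. The forecaster pictured the lone pair on N2 then pushing toward C5 to build the imine and expel C8. The nitrogen-nitrogen bond was expected to give way at the end of the transfer. From this the forecaster expected N1-C8 to change before N2-N1. It expected an addition phase and then a fragmentation phase over one saddle, which it would call two stages. The forecaster thought that the step should be downhill overall, so that the transition state should lie midway. The barrier was guessed by weighing the small ring against the help that the nucleophilic contact should give.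

Now we walk the path. Two conventions are needed for that. For the energies, the level is B3LYP-D3(BJ)/def2-SVP in the gas phase and the energies are given in electronic energy, unless something else is named; a barrier is counted from the minimum at the reactant end of the path. For the bonds, bond orders are Wiberg bond orders in the IAO basis.

We go straight to the top of the path and look at all three forming or breaking bonds of the ring at once: at 61% of the stretch of the path in which the bonds change the electronic energy at B3LYP-D3(BJ)/def2-SVP in the gas phase is 53.4 kcal/mol above the minimum at the reactant end of the path, with N1-C8 at 1.57 Å (bond order 0.77), C5-C8 at 1.75 Å (0.63), N2-N1 at 1.99 Å (0.47). This is the saddle point itself, and the transition state lies at 61% of the stretch of the path in which the bonds change. On its position, the blind forecast that the transition state would be central holds: judged by how far the bond changes have come, the transition state is central.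

How do the two breaking bonds stand against each other there? In the computed bond orders, at the transition state, C5-C8 is less advanced than N2-N1. And the new bond against the carbon-carbon bond: N1-C8 is further along than C5-C8 at the transition state.

Next we ask where each bond passes the midpoint of its own change. In the calculation N1-C8 reaches half of its change at 46% of the stretch of the path in which the bonds change, and N2-N1 reaches half of its change at 60% of that stretch. For the third bond, C5-C8 reaches half of its change at 66% of that stretch. The guess that the nitrogen-nitrogen bond would give way at the end of the transfer does not hold: N2-N1 is ahead of C5-C8, here as at the transition state. As to the sequence of the new bond and the nitrogen-nitrogen bond, the blind forecast that N1-C8 would change before N2-N1 along the path has the numbers leaning for it: they put N1-C8 ahead, though not by enough on every measure for a firm call. Then the shape of the path: the forecast that the path would run in two stages does not hold: along the path the bonds change in one stage.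

What is left is the product end, where we look at the two fragments and at the distance between them: at 99% of the stretch of the path in which the bonds change the electronic energy at B3LYP-D3(BJ)/def2-SVP in the gas phase is 3.5 kcal/mol above the minimum at the reactant end of the path, with N1-C8 at 1.40 Å (bond order 1.09), C5-C8 at 2.52 Å (0.02), N2-N1 at 2.47 Å (0.01).

Finally the height of the climb. The path's own top corresponds to a 53.4 kcal/mol barrier in electronic energy above the minimum at the reactant end of the path at B3LYP-D3(BJ)/def2-SVP in the gas phase. A single-point energy on the same geometries yields a 61.1 kcal/mol barrier in electronic energy above the minimum at the reactant end of the path at ωB97M-V/def2-TZVP//B3LYP-D3(BJ)/def2-SVP in the gas phase. The blind forecast of 36.0 kcal/mol for the barrier in electronic energy above the minimum at the reactant end of the path at B3LYP-D3(BJ)/def2-SVP in the gas phase lies 17.4 kcal/mol under the calculated value.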